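`N#Cc1cccc([C:4]2=[C:3](C(F)(F)F)[CH2:1][C:6](=[O:7])[CH2:8]2)c1>>N#Cc1cccc([C:4]([C:3](C(F)(F)F)=[CH2:1])=[CH2:8])c1.[C-:6]#[O+:7]`

`COc1cccc([C:4]2=[C:3](C(F)(F)F)[CH2:1][C:6](=[O:7])[CH2:8]2)c1>>COc1cccc([C:4]([C:3](C(F)(F)F)=[CH2:1])=[CH2:8])c1.[C-:6]#[O+:7]`

The two reactions shown share their class: either one, taken from left to right as drawn, is a cheletropic loss of carbon monoxide from a cyclic ketone to a diene.

The single change between the two structures lies in the aryl group on C4: the 3-cyanophenyl member carries a cyano group on that ring, and the 3-methoxyphenyl member carries a methoxy group at the same ring position. On the left-hand side of each reaction stands one molecule, a five-membered cyclic ketone. Its ring runs C1, C3, C4, C8, C6. C6 is the carbonyl carbon, double-bonded to O7 and flanked by the methylene carbons C1 and C8; C3 and C4 are joined by the ring's carbon-carbon double bond, with the trifluoromethyl group on C3 and the aryl group on C4. On the right-hand side stand two separate molecules: an open-chain diene with the atom sequence C1, C3, C4, C8, and carbon monoxide, made up of C6 and O7. The same bonds change in both reactions. C1-C6 and C8-C6 break, and the ring is gone. C1-C3 rises to a double bond and C4-C8 rises to a double bond, which gives two methylene ends; C3-C4 drops to a single bond. C6-O7, double on the left, is drawn triple on the right, with a formal negative charge on C6 and a formal positive charge on O7. The aryl group sits on C4 on both sides, directly on an atom whose bonds change. The cyano or methoxy group lies further off on both sides, two ring bonds from the ring carbon attached to C4.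

A difference of 1.0 kcal/mol or less is too close to call; above that, the lower reaction energy is the more negative or less positive one; the same structures, those optimised in the gas phase, are used in both media; the reaction energies compared are electronic ones, from the single level B3LYP-D3(BJ)/def2-SVP; a reaction energy is, for both members, the difference between the separate, relaxed molecules of the two sides, left-hand side subtracted from right-hand side. In the gas phase the reaction energy of the 3-cyanophenyl member is 31.9 kcal/mol and that of the 3-methoxyphenyl member 33.1 kcal/mol: a difference of 1.2 kcal/mol, and the 3-cyanophenyl member lies lower. The reaction energies in a conductor-like polarizable continuum model of acetonitrile are 34.9 kcal/mol (the 3-cyanophenyl member) and 35.7 kcal/mol (the 3-methoxyphenyl member): a difference of 0.8 kcal/mol, too close to call. Subtracting the 3-cyanophenyl member's reaction energy from the 3-methoxyphenyl member's gives the energy of a formal exchange: the 3-methoxyphenyl member's reaction forwards, the 3-cyanophenyl member's backwards. As the medium changes, the 3-cyanophenyl member's reaction energy shifts by +3.0 kcal/mol, the 3-methoxyphenyl member's by +2.6 kcal/mol; that takes the difference from +1.2 kcal/mol to +0.8 kcal/mol: a change of 0.4 kcal/mol. For 320 pairs from 264 reactions of the class, the median sizes are 2.3 kcal/mol for the shift of a reaction energy and 0.4 kcal/mol for the change of a difference; in eight pairs out of ten the change stays at 0.9 kcal/mol or less; a lower member is named in the gas phase in 192 pairs; in the conductor-like model of acetonitrile that member stays lower in 175, gives way in none, and the call is too close in 17; that count includes this pair. Looking ahead to the next pair of this class, the difference in the gas phase serves as the estimate in the conductor-like model of acetonitrile, to within 0.9 kcal/mol eight times out of ten; the ranking is kept in 175 of 192 ranked pairs; for a single reaction energy the median shift is 2.3 kcal/mol, two times the difference's 0.4 kcal/mol or more; the accuracy of the continuum model is not what these counts test. For this pair the rule is off by 0.4 kcal/mol, a miss within the 0.9 kcal/mol that covers eight pairs in ten; in the gas phase the lower reaction energy belongs to the 3-cyanophenyl member; in the conductor-like model of acetonitrile the call is too close.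

How often such an estimate holds was counted on some computed cases of the class; for further cases it may hold less often.

On the same geometries the more reliable ωB97M-V/def2-TZVP gives gas-phase reaction energies of +25.4 kcal/mol for the 3-cyanophenyl member and +26.3 kcal/mol for the 3-methoxyphenyl member.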